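For `[CH:2]#[N+:3][NH-:9].C[C:6](C)=[CH2:7]>>C[C:6]1(C)[CH:2]=[N:3][NH:9][CH2:7]1`, which bonds between the labelled atoms change, and what does the computed barrier of this step say for a further step of its class? The step drawn here, read from left to right, is a 1,3-dipolar cycloaddition of a nitrile imine to an alkene. Two bonds have to be made, C2-N3 aside: C2-C6 and N9-C7, and none has to be broken; C2-N3 drops to a double bond and C6-C7 drops to a single bond. The first molecule is the three-atom chain of C2, N3 and N9: C2 bears one hydrogen and is triply bonded to N3, which carries the positive formal charge, while N9 bears one hydrogen and the negative formal charge. The second molecule is an alkene with two methyl groups on C6 and a methylene end at C7. The product is an uncharged five-membered ring, in the order C2, N3, N9, C7, C6. A barrier is counted from the separated molecules; the level is B3LYP-D3(BJ)/def2-SVP throughout, and the kind of energy is electronic; every structure stays as optimised in the gas phase; a solvent model changes the energy alone. For this step a barrier of 8.5 kcal/mol in the gas phase stands beside one of 10.9 kcal/mol in a conductor-like polarizable continuum model of acetonitrile, a shift of +2.4 kcal/mol with the change of medium. Taking the 217 counted steps of the class together, the shifts centre on a median of +2.2 kcal/mol, with eight of ten inside +1.4 kcal/mol to +3.0 kcal/mol; this step belongs to those counted and lies within that span. When a further step of the class is taken up, its barrier in the gas phase plus 2.2 kcal/mol stands for the one in the conductor-like model of acetonitrile; the margin on that is 0.8 kcal/mol, the span's greatest distance from the median; the margin speaks of the shift alone and leaves open whether the continuum model is right. On the present step 8.5 kcal/mol plus 2.2 kcal/mol comes out at 10.7 kcal/mol; the barrier computed in the conductor-like model of acetonitrile is 10.9 kcal/mol, and that leaves 0.2 kcal/mol, inside the margin; without the 2.2 kcal/mol of the rule the gap is 2.4 kcal/mol.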